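The ring of atoms in which the bonds change at the saddle point of `CC(C)[C@@H:4]([CH:5]=[CH2:8])[O:3][C:2](C(Cl)(Cl)Cl)=[NH:7]>>CC(C)/[CH:4]=[CH:5]/[CH2:8][NH:7][C:2](C(Cl)(Cl)Cl)=[O:3]` has six members, N7, C2, O3, C4, C5 and C8, arranged as a chair. In the reactant, O3 joins C2 to C4. C2 also carries the trichloromethyl group and is double-bonded to N7, while C4 carries the isopropyl group and C5, the inner carbon of a terminal alkene whose methylene end is C8. Between the drawn structures, N7-C8 forms and O3-C4 breaks; C2-O3 rises to a double bond, N7-C2 drops to a single bond, C4-C5 rises to a double bond, and C5-C8 drops to a single bond. The step drawn here, read from left to right, is a [3,3]-sigmatropic rearrangement of an allylic imidate to an amide (the Overman type).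

The saddle point and the minima on both sides were optimised at B3LYP-D3(BJ)/def2-SVP, and every other level discussed here is a single point on those geometries. What does going from the geometry's own level to each of the others do to the barrier? How high is the barrier at each level, and what does the reaction energy come to? The setting, unless another is named: electronic energy, B3LYP-D3(BJ)/def2-SVP, the gas phase, with a barrier measured from the reactant at its lowest located minimum.

The opening comparison keeps the basis set of the optimisation and replaces the functional: in electronic energy in the gas phase, the change from B3LYP-D3(BJ)/def2-SVP to PBE0-D3(BJ)/def2-SVP//B3LYP-D3(BJ)/def2-SVP raises the barrier, counted from the reactant at its lowest located minimum, by 3.6 kcal/mol. A further functional on that basis set gives the next shift: in electronic energy in the gas phase, the change from B3LYP-D3(BJ)/def2-SVP to ωB97X-D/def2-SVP//B3LYP-D3(BJ)/def2-SVP raises the barrier, counted from the reactant at its lowest located minimum, by 6.9 kcal/mol. Keeping that functional and changing the basis set, in electronic energy in the gas phase, the change from B3LYP-D3(BJ)/def2-SVP to ωB97X-D/6-311+G(d,p)//B3LYP-D3(BJ)/def2-SVP raises the barrier, counted from the reactant at its lowest located minimum, by 3.9 kcal/mol. The remaining level differs in both functional and basis set: in electronic energy in the gas phase, the change from B3LYP-D3(BJ)/def2-SVP to M06-2X/6-31G(d)//B3LYP-D3(BJ)/def2-SVP raises the barrier, counted from the reactant at its lowest located minimum, by 6.7 kcal/mol.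

The barriers themselves come next, in the same order of levels. The starting value is a 29.1 kcal/mol barrier at B3LYP-D3(BJ)/def2-SVP in the gas phase, in electronic energy, above the reactant at its lowest located minimum. Beside it stands a 32.7 kcal/mol barrier at PBE0-D3(BJ)/def2-SVP//B3LYP-D3(BJ)/def2-SVP in the gas phase, in electronic energy, above the reactant at its lowest located minimum. Then comes a 36.0 kcal/mol barrier at ωB97X-D/def2-SVP//B3LYP-D3(BJ)/def2-SVP in the gas phase, in electronic energy, above the reactant at its lowest located minimum. The calculation goes on to a 33.0 kcal/mol barrier at ωB97X-D/6-311+G(d,p)//B3LYP-D3(BJ)/def2-SVP in the gas phase, in electronic energy, above the reactant at its lowest located minimum. The series closes with a 35.8 kcal/mol barrier at M06-2X/6-31G(d)//B3LYP-D3(BJ)/def2-SVP in the gas phase, in electronic energy, above the reactant at its lowest located minimum.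

Now the reaction energies, again level by level. The step from reactant to product begins the series with a -17.8 kcal/mol reaction energy at B3LYP-D3(BJ)/def2-SVP in the gas phase, in electronic energy, between the reactant and the product, each at its lowest located minimum. Next stands a -19.3 kcal/mol reaction energy at PBE0-D3(BJ)/def2-SVP//B3LYP-D3(BJ)/def2-SVP in the gas phase, in electronic energy, between the reactant and the product, each at its lowest located minimum. Then comes a -19.1 kcal/mol reaction energy at ωB97X-D/def2-SVP//B3LYP-D3(BJ)/def2-SVP in the gas phase, in electronic energy, between the reactant and the product, each at its lowest located minimum, and after it the calculation has a -18.6 kcal/mol reaction energy at ωB97X-D/6-311+G(d,p)//B3LYP-D3(BJ)/def2-SVP in the gas phase, in electronic energy, between the reactant and the product, each at its lowest located minimum. The series closes with a -15.3 kcal/mol reaction energy at M06-2X/6-31G(d)//B3LYP-D3(BJ)/def2-SVP in the gas phase, in electronic energy, between the reactant and the product, each at its lowest located minimum.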